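In `O=[C:2]1[CH2:5][C:8](Br)=[CH:4][C@@H:9](c2ccccc2)[O:6]1` a bromine atom sits on C8, and C8 is doubly bonded to C4, which bears one hydrogen. C9, next to C4, carries a phenyl group, one hydrogen and the ring oxygen O6. C5 is a methylene carbon between C8 and the carbonyl carbon C2, and C2 bears O6 and the exocyclic oxygen. The reaction as drawn is `O=[C:2]1[CH2:5][C:8](Br)=[CH:4][C@@H:9](c2ccccc2)[O:6]1>>O=[C:2]=[O:6].Br[C:8](=[CH2:5])/[CH:4]=[CH:9]/c1ccccc1`. The step drawn here, read from left to right, is a retro-hetero-Diels-Alder loss of carbon dioxide from a 3,6-dihydro-2-pyranone to a diene.

What does the ring of the reactant hold? It has six members, in the order C2, C5, C8, C4, C9, O6. C2 and O6 belong to a cyclic ester group, C8-C4 is the one carbon-carbon double bond of the ring, and C9 is the one stereocentre as drawn.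

Which bonds are lost? Two bonds break: C5-C2 and C9-O6. C2 and O6 stay joined to each other, so these two atoms and the exocyclic oxygen leave the ring as one molecule, the carbon dioxide `O=[C:2]=[O:6]`. In that molecule O6-C2 rises to a double bond.

What becomes of the four carbons that remain? They form the open chain C5, C8, C4, C9 of the diene `[CH2:5]=[C:8](Br)/[CH:4]=[CH:9]/c1ccccc1`. C5-C8 rises to a double bond, C4-C9 rises to a double bond, and C8-C4 drops to a single bond. C5 is now a terminal methylene carbon, C8 bears the bromine atom, C4 bears its hydrogen, and C9 is a doubly bonded carbon with the phenyl group and one hydrogen.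

Electronic energies in the gas phase, barriers from the reactant at its lowest located minimum; both levels on geometries from B3LYP-D3(BJ)/def2-SVP. The barrier of this step: 30.2 kcal/mol at B3LYP-D3(BJ)/def2-SVP; 37.6 kcal/mol at ωB97M-V/def2-TZVP; the move, +7.4 kcal/mol. Of its class 476 steps are computed alike: for them that move has a median of +5.8 kcal/mol, and eight of ten lie between +4.9 kcal/mol and +7.3 kcal/mol: this step lies over the upper end of that span. The barrier at B3LYP-D3(BJ)/def2-SVP with the class's median added came within 1.5 kcal/mol of the barrier at ωB97M-V/def2-TZVP in eight of ten or more of these steps: allow for as much on a next step of the class. On this step itself 30.2 kcal/mol with the median added gives 36.0 kcal/mol, 1.6 kcal/mol from the 37.6 kcal/mol at ωB97M-V/def2-TZVP: outside that allowance.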